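The fluoro member: `C[C@H:1]1[CH:3]=[C:9](F)[CH2:8][S:7]1(=O)=O>>C/[CH:1]=[CH:3]\[C:9](F)=[CH2:8].O=[S:7]=O`. The 4-chlorophenyl member: `C[C@H:1]1[CH:3]=[C:9](c2ccc(Cl)cc2)[CH2:8][S:7]1(=O)=O>>C/[CH:1]=[CH:3]\[C:9](c1ccc(Cl)cc1)=[CH2:8].O=[S:7]=O`. As drawn, from left to right, either reaction is a cheletropic loss of sulfur dioxide from a 3-sulfolene to a diene.

Same in both: a five-membered ring of C1, C3, C9, C8 and S7. S7 carries two oxo oxygens and is the only heteroatom in the ring. C1 is a stereocentre with a methyl group and one hydrogen, C8 is a methylene carbon, and C3 and C9 share the ring's double bond.

The bond changes are the same too. Two bonds break, C1-S7 and C8-S7, and S7 leaves the ring with its two oxygens. No two atoms that were apart become bonded. In the carbon chain that remains, C1-C3 rises to a double bond, C9-C8 rises to a double bond, and C3-C9 drops to a single bond.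

One group differs, the one on C9. The fluoro member has a fluorine atom there; the 4-chlorophenyl member has a benzene ring joined through one of its carbons, with chlorine on the ring carbon opposite. C9 is bonded to C8, an atom that loses its bond to S7, and C3 stands between C9 and C1.

Each reaction gives sulfur dioxide and an open-chain diene running C1, C3, C9, C8. The methyl group stays on C1, the varied group stays on C9, and C8 is a methylene end. The C1-C3 double bond is drawn with the methyl group and C9 cis.

The geometries come from B3LYP-D3(BJ)/def2-SVP for both levels; gaps of 1.0 kcal/mol or less are left uncalled; for either member a barrier is the height above the reactant at its lowest located minimum; the kind of energy and the medium stay the same throughout: electronic energy, in the gas phase.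

At B3LYP-D3(BJ)/def2-SVP, the fluoro member has a barrier of 21.6 kcal/mol and the 4-chlorophenyl member one of 23.8 kcal/mol; the gap is 2.2 kcal/mol, and the lower barrier is the fluoro member's.

For the fluoro member the barrier at B3LYP-D3(BJ)/def2-TZVP is 26.8 kcal/mol, for the 4-chlorophenyl member it is 29.0 kcal/mol; between the two lies a gap of 2.2 kcal/mol, the fluoro member being the lower.

The fluoro member's barrier moves by +5.2 kcal/mol from B3LYP-D3(BJ)/def2-SVP to B3LYP-D3(BJ)/def2-TZVP, the 4-chlorophenyl member's by +5.2 kcal/mol: taken as the 4-chlorophenyl member's barrier less the fluoro member's, the gap is +2.2 kcal/mol before the change and after, no move to the tenth.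

Among 397 counted pairs that 293 reactions of the class form, a single barrier moves by a median of 5.1 kcal/mol, the gap of a pair by a median of 0.5 kcal/mol, signs left aside; eight of ten gaps keep within 1.2 kcal/mol; 225 of the pairs have a gap that is called at B3LYP-D3(BJ)/def2-SVP: at B3LYP-D3(BJ)/def2-TZVP the order is kept in 183 of these, turned round in none and too close to call in 42; this pair is one of those counted.

With a further pair of the class in view, the gap at B3LYP-D3(BJ)/def2-SVP stands for the gap at B3LYP-D3(BJ)/def2-TZVP, give or take 1.2 kcal/mol in eight cases of ten; the barriers themselves move at least twice as far: 5.1 kcal/mol in the median against 0.5 kcal/mol; the 1.2 kcal/mol comes from the spread of the gaps' moves and holds nothing of the error of either level.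

With 0.0 kcal/mol, the move of this pair's gap lies within the 1.2 kcal/mol that eight of ten keep; and the order stands: the lower barrier is the fluoro member's at B3LYP-D3(BJ)/def2-SVP and at B3LYP-D3(BJ)/def2-TZVP.

How often such an estimate holds was counted on some computed cases of the class; for further cases it may hold less often.

B3LYP-D3(BJ)/def2-TZVP puts the barriers too low: on the same geometries ωB97M-V/def2-TZVP gives 36.2 kcal/mol for the fluoro member and 38.3 kcal/mol for the 4-chlorophenyl member.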